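Which bonds have to be made and which have to be broken in `O=[C:4]=[CH:2]/[CH:3]=[C:7](/c1ccncc1)[CH:9]=[CH2:8]>>O=[C:4]1[CH2:8][CH:9]=[C:7](c2ccncc2)[CH:3]=[CH:2]1`?

As drawn, from left to right, this step is a six-electron ring closure of a dienylketene to a cyclohexa-2,4-dienone.

One new bond has to be made, C4-C8, and five bonds along the chain change order. No bond is broken outright: every carbon-carbon link of the reactant is still there in the product.

Start with the reactant, an open chain of six carbons running C4, C2, C3, C7, C9, C8. C4 is the ketene carbon: it bears the oxygen through a double bond, carries no hydrogen, and is double-bonded to C2. C2 and C3 each bear one hydrogen and are joined by a single bond. C3 is double-bonded to C7, and that double bond is drawn with C2 and C9 on the same side. C7 carries no hydrogen; its third substituent is a pyridine ring, joined through the ring carbon opposite the nitrogen. C7-C9 is a single bond as drawn. C9 bears one hydrogen and is double-bonded to C8, the methylene end of the chain, with its two hydrogens.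

The two ends of the chain, C4 and C8, are the atoms of the new bond: C4-C8 forms between the ketene carbon and the methylene end. Along the chain, the double bonds shift by one place. C4-C2 drops to a single bond, C2-C3 rises to a double bond, C3-C7 drops to a single bond, C7-C9 rises to a double bond, and C9-C8 drops to a single bond. No hydrogen moves from one carbon to another.

The product has a six-membered carbon ring, closed by C4-C8. C4 is now a ring ketone carbon, still bearing its oxygen and bonded to C2 and C8, and C8 is now a ring methylene.

Counted from the minimum at the reactant end of the path; in this class one molecule passes through the saddle point; all at B3LYP-D3(BJ)/def2-SVP, geometries and harmonic frequencies too, as an ideal gas at 298.15 K and 1 atm.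

The Gibbs free energy of activation is the electronic barrier plus the changes in zero-point energy and thermal enthalpy, plus the entropy term, which is minus the temperature times the change in entropy.

This reaction's barrier: 6.8 kcal/mol in electronic energy, 7.9 kcal/mol in free energy; the correction is +1.1 kcal/mol.

By itself the entropy term is +1.9 kcal/mol: on one molecule's way to the saddle point, translation and nearly all rotation stay as they were.

In the 53 reactions counted for this class the median correction is +1.0 kcal/mol, four in five from +0.6 kcal/mol to +1.2 kcal/mol; here it lies inside that range.

A margin of 0.4 kcal/mol around the electronic barrier plus 1.0 kcal/mol took in at least four in five of these reactions: keep it for a further reaction.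

Here: 6.8 kcal/mol plus 1.0 kcal/mol makes 7.8 kcal/mol, against 7.9 kcal/mol computed: 0.1 kcal/mol apart, inside the margin.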